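How far does this step's barrier move between two kinds of calculation, and what do I allow for on the next step of its class?

Let us start with what the drawing shows: the groups on and next to the reacting atoms. The reaction as drawn is `C[C:4]#[N+:1][O-:5].CN(C)C(=O)[C:9]#[N:8]>>CN(C)C(=O)[c:9]1[o:5][n:1][c:4](C)[n:8]1`. The step drawn here, read from left to right, is a 1,3-dipolar cycloaddition of a nitrile oxide to a nitrile.

On the left stands `C[C:4]#[N+:1][O-:5]`, acetonitrile oxide. A methyl group sits on C4, and C4 is triply bonded to N1. N1 carries the formal positive charge and bears O5, which carries the formal negative charge. The three atoms of the dipole therefore run C4, N1, O5, with a carbon at one end and an oxygen at the other.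

Its partner is `CN(C)C(=O)[C:9]#[N:8]`. Here C9 is triply bonded to N8, and this cyano group stands directly on the carbonyl carbon of a dimethylamide group. The nitrile's two reacting atoms are thus C9, which bears that amide carbonyl, and N8, which bears no other group.

Two bonds form. C4-N8 joins the carbon end of the dipole to the nitrile nitrogen, and O5-C9 joins the oxygen end to the nitrile carbon. C4-N1 drops to a double bond, and N8-C9 drops to a double bond. At the saddle point, the reacting atoms form a ring of five atoms.

The product, `CN(C)C(=O)[c:9]1[o:5][n:1][c:4](C)[n:8]1`, is an oxadiazole. Its new five-membered ring holds C4 with the methyl group and C9 with the dimethylamide group, the two carbons linked through N8 on one side and through N1 and O5 on the other.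

Geometries from B3LYP-D3(BJ)/def2-SVP; on them electronic energies in the gas phase, barriers from the separated molecules. This step's barrier is 8.0 kcal/mol at B3LYP-D3(BJ)/def2-SVP and 10.3 kcal/mol at B3LYP-D3(BJ)/def2-TZVP: it moves by +2.3 kcal/mol. For that change the class's median is +2.6 kcal/mol over 63 steps computed alike; eight of ten lie between +1.9 kcal/mol and +3.4 kcal/mol; this step lies inside that span. In eight of ten or more of these steps the class's median, added to the barrier at B3LYP-D3(BJ)/def2-SVP, gave the barrier at B3LYP-D3(BJ)/def2-TZVP to within 0.8 kcal/mol: on a next step of the class computed alike allow for that much. On this step itself 8.0 kcal/mol with the median added gives 10.6 kcal/mol, 0.3 kcal/mol from the 10.3 kcal/mol at B3LYP-D3(BJ)/def2-TZVP: within that allowance; with nothing added the two barriers lie 2.3 kcal/mol apart; this step is itself among the 63 steps counted.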